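The bonds at stake in `C[C:3]#[N+:9][N-:5]/[CH:1]=[N:7]/C(F)(F)F>>C[c:3]1[n:9][n:5][cH:1][n:7]1C(F)(F)F` are few. C3-N7 forms, and no bond breaks as drawn. On the left stands an open chain. C3 carries the methyl group and is joined to N9 by a triple bond; N9 bears the positive formal charge and N5, its neighbour, the negative one. N5 is bonded to C1, and C1 is double-bonded to N7, which carries the trifluoromethyl group. The new bond joins the two ends of this chain, and the product is a five-membered ring with no formal charges. In the drawing, C1-N7 drops to a single bond and N5-C1 rises to a double bond, while C3-N9 is triple on the left and a ring bond on the right.

As drawn, from left to right, this step is a ring closure of an N-imidoyl nitrile imine to a 4H-1,2,4-triazole.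

One saddle point separates these two structures, yet its barrier can be quoted as several numbers, all of them correct. How high is it? From which point on the energy surface is the height counted? What happens to the number when the structures stay as they are and the method of calculating the energy is exchanged? And what happens when a surrounding medium enters the calculation?

Throughout, energies are given in electronic energy at ωB97M-V/def2-TZVP//B3LYP-D3(BJ)/def2-SVP in the gas phase, unless something else is named, and a barrier is counted from the reactant at its lowest located minimum. On that footing, the ring closure has a 5.0 kcal/mol barrier in electronic energy above the reactant at its lowest located minimum at ωB97M-V/def2-TZVP//B3LYP-D3(BJ)/def2-SVP in the gas phase.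

Only one molecule takes part as drawn, and no separated partners enter the count. From the other starting point, the closure has a 5.0 kcal/mol barrier in electronic energy above the minimum at the reactant end of the path at ωB97M-V/def2-TZVP//B3LYP-D3(BJ)/def2-SVP in the gas phase.

The next question concerns the method. Keeping the structures of the saddle point and of the minima on both sides as B3LYP-D3(BJ)/def2-SVP gave them, the barrier in electronic energy above the reactant at its lowest located minimum in the gas phase is 6.9 kcal/mol at B3LYP-D3(BJ)/def2-SVP, 5.8 kcal/mol at B3LYP-D3(BJ)/6-31G(d), 6.6 kcal/mol at B3LYP-D3(BJ)/def2-TZVP, 5.9 kcal/mol at ωB97X-D/6-311+G(d,p) and 5.0 kcal/mol at ωB97M-V/def2-TZVP. Two of these values can be set directly against the value from the method that supplied the geometries. Set against B3LYP-D3(BJ)/def2-SVP, B3LYP-D3(BJ)/def2-TZVP//B3LYP-D3(BJ)/def2-SVP moves the barrier, counted from the reactant at its lowest located minimum, by 0.3 kcal/mol, which counts as about the same, both in electronic energy in the gas phase. In the second comparison, set against B3LYP-D3(BJ)/def2-SVP, ωB97X-D/6-311+G(d,p)//B3LYP-D3(BJ)/def2-SVP moves the barrier, counted from the reactant at its lowest located minimum, by 1.0 kcal/mol, which counts as about the same, both in electronic energy in the gas phase.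

The surrounding medium comes last, with two continuum models for each of two solvents. For the first solvent, going from the gas phase to a conductor-like polarizable continuum model of acetonitrile at B3LYP-D3(BJ)/def2-SVP, in electronic energy, raises the barrier, counted from the reactant at its lowest located minimum, by 1.7 kcal/mol. With the second model, going from the gas phase to the SMD (solvation model based on density) continuum model of acetonitrile at B3LYP-D3(BJ)/def2-SVP, in electronic energy, raises the barrier, counted from the reactant at its lowest located minimum, by 1.9 kcal/mol. For the other solvent, going from the gas phase to a conductor-like polarizable continuum model of toluene at B3LYP-D3(BJ)/def2-SVP, in electronic energy, moves the barrier, counted from the reactant at its lowest located minimum, by 0.9 kcal/mol, which counts as about the same. With its second model, going from the gas phase to the SMD (solvation model based on density) continuum model of toluene at B3LYP-D3(BJ)/def2-SVP, in electronic energy, raises the barrier, counted from the reactant at its lowest located minimum, by 1.2 kcal/mol.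

The path ends at the ring. The closure has a reaction energy of -41.4 kcal/mol in electronic energy between the minima at the two ends of the path at B3LYP-D3(BJ)/def2-SVP in the gas phase. The step also has a reaction energy of -47.3 kcal/mol in electronic energy between the minima at the two ends of the path at ωB97M-V/def2-TZVP//B3LYP-D3(BJ)/def2-SVP in the gas phase.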